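At the reactant end of the path every bond stands as drawn on the left of this reaction: `Fc1ccccc1[C:7]#[N+:5][S-:4].CC(=O)[C:6]#[CH:9]>>CC(=O)[c:6]1[s:4][n:5][c:7](-c2ccccc2F)[cH:9]1`. One molecule, `Fc1ccccc1[C:7]#[N+:5][S-:4]`, has a chain of three atoms, C7, N5 and S4. C7 is triple-bonded to N5 and N5 is singly bonded to S4, with the formal positive charge on N5 and the formal negative charge on S4. C7 also bears a benzene ring, with a fluorine atom on the ring carbon next to the point of attachment. The other molecule, `[CH:9]#[C:6]C(C)=O`, has a carbon-carbon triple bond between C6 and C9; C6 bears the acetyl group and C9 bears a hydrogen atom. The step drawn here, read from left to right, is a 1,3-dipolar cycloaddition of a nitrile sulfide to an alkyne.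

The product as drawn, `CC(=O)[c:6]1[cH:9][c:7](-c2ccccc2F)[n:5][s:4]1`, holds a five-membered ring. Its atoms run S4, N5, C7, C9, C6 and back to S4, with the fluorophenyl group on C7, the acetyl group on C6 and the hydrogen atom on C9. Reading the two sides against each other, two bonds form, C7-C9 and S4-C6. S4 and N5 stay joined, while C7-N5 and C9-C6, triple bonds on the left, appear as ring bonds on the right. Both formal charges are gone from the drawing.

By bond order is meant the Wiberg bond order in the IAO basis, by charge the IAO charge. Energies are given in electronic energy at B3LYP-D3(BJ)/def2-SVP in the gas phase, unless something else is named, and a barrier is counted from the complex of the two partners.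

Where does the transition state lie? The transition state comes at 21% of the stretch of the path in which the bonds change. Judged by how far the bond changes have come, the transition state is early. How high does it stand? The climb to it comes to a 14.0 kcal/mol barrier in electronic energy above the complex of the two partners at B3LYP-D3(BJ)/def2-SVP in the gas phase. Beside it stands a 16.0 kcal/mol barrier in electronic energy above the complex of the two partners at ωB97M-V/def2-TZVP//B3LYP-D3(BJ)/def2-SVP in the gas phase. How many stages does the path have? The path has a single stage.

The atoms to look at now are the pairs C7 with C9 and S4 with C6. 25% into the stretch of the path in which the bonds change, the electronic energy at B3LYP-D3(BJ)/def2-SVP in the gas phase stands at 13.6 kcal/mol above the complex of the two partners; C7-C9 is 2.15 Å long (bond order 0.33), S4-C6 is 2.81 Å long (0.21). Do the two new bonds change together or one after the other? C7-C9 reaches half of its change at 39% of the stretch of the path in which the bonds change, and S4-C6 reaches half of its change at 53% of that stretch.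

The bonds to read once more are C7-C9 and S4-C6. 98% into the stretch of the path in which the bonds change, the electronic energy at B3LYP-D3(BJ)/def2-SVP in the gas phase stands at 57.5 kcal/mol below the complex of the two partners; C7-C9 is 1.47 Å long (bond order 1.18), S4-C6 is 1.85 Å long (1.08). At 98% of that stretch the path is not yet at its end: the energy there lies 13.7 kcal/mol above the minimum at the product end of the path. The path spans a -71.2 kcal/mol reaction energy in electronic energy between the minima at the two ends of the path at B3LYP-D3(BJ)/def2-SVP in the gas phase. B3LYP-D3(BJ)/def2-SVP puts this step's reaction energy too high: on the same geometries ωB97M-V/def2-TZVP gives -80.1 kcal/mol.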